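`COc1ccc(-[n:6]2[n:8][cH:9][n:5][n:4]2)cc1>>COc1ccc([N-:6][N+:8]#[CH:9])cc1.[N:5]#[N:4]`

`c1cncc(-[n:6]2[n:8][cH:9][n:5][n:4]2)c1>>c1cncc([N-:6][N+:8]#[CH:9])c1.[N:5]#[N:4]`

Each of the two reactions drawn here, read from left to right, is a loss of dinitrogen from a 2-substituted tetrazole to a nitrile imine.

The one change between the two structures is the group on N6: the 4-methoxyphenyl member carries a benzene ring with a methoxy group opposite the carbon bound to N6, and the 3-pyridyl member carries a pyridine ring with one carbon between its ring nitrogen and the carbon bound to N6. The rest of the drawing is the same in both. Each reactant is a tetrazole, a five-membered ring of four nitrogens and one carbon. Going round that ring from the substituted nitrogen, the atoms run N6, N8, C9, N5, N4 and back to N6, and C9 carries a hydrogen. In both reactions C9-N5 and N6-N4 break, and no bond is drawn between atoms that were unbonded. The changed group therefore sits directly on N6, an atom that loses a bond, and it stays there in the product. N4 and N5 leave as dinitrogen, joined by a triple bond. The other product is the open chain N6, N8, C9, a nitrile imine: N6 carries a negative formal charge, N8 a positive one, N8 and C9 are joined by a triple bond, and the hydrogen stays on C9.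

The kind of energy and the medium stay the same throughout: electronic energy, in the gas phase; a barrier means, for both members, the height above the reactant at its lowest located minimum; one set of geometries, from B3LYP-D3(BJ)/def2-SVP, serves both levels; a gap is called only where it is larger than 1.0 kcal/mol.

The barriers at B3LYP-D3(BJ)/def2-SVP are 41.2 kcal/mol for the 4-methoxyphenyl member and 39.2 kcal/mol for the 3-pyridyl member: the 3-pyridyl member has the lower barrier, by 2.0 kcal/mol.

At B3LYP-D3(BJ)/def2-TZVP the calculation gives 37.9 kcal/mol for the 4-methoxyphenyl member and 35.9 kcal/mol for the 3-pyridyl member: the 3-pyridyl member has the lower barrier, by 2.0 kcal/mol.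

With the change of level the 4-methoxyphenyl member's barrier moves by -3.3 kcal/mol and the 3-pyridyl member's by -3.3 kcal/mol: taken as the 3-pyridyl member's barrier less the 4-methoxyphenyl member's, the gap is -2.0 kcal/mol before the change and after, the same to the tenth.

Taking the counted pairs of the class together, 46 pairs of 46 reactions, the median size of a barrier's move is 3.4 kcal/mol, that of a gap's move 0.2 kcal/mol; 0.6 kcal/mol or less is the move of eight gaps in ten; 30 of the pairs have a gap that is called at B3LYP-D3(BJ)/def2-SVP: at B3LYP-D3(BJ)/def2-TZVP the order is kept in 26 of these, turned round in none and too close to call in 4; this pair is among those counted.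

Should a further pair of this class come up, the gap at B3LYP-D3(BJ)/def2-SVP stands for the gap at B3LYP-D3(BJ)/def2-TZVP, give or take 0.6 kcal/mol in eight cases of ten; the barriers themselves move at least twice as far: 3.4 kcal/mol in the median against 0.2 kcal/mol; how true either level is lies outside these numbers.

The gap of this pair moves by 0.0 kcal/mol, which lies within the 0.6 kcal/mol that covers eight cases of ten; the order of the two holds, with the 3-pyridyl member the lower at B3LYP-D3(BJ)/def2-SVP as at B3LYP-D3(BJ)/def2-TZVP.

How often such an estimate holds was counted on some computed cases of the class; for further cases it may hold less often.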